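`N[C:5](O)=[CH2:6].O=[CH:8]O`

Let us start with what has to be made and what has to be broken. Two bonds form, C5-H8 and C6-C8. One bond breaks, C8-H8. The labelled equation is `N[C:5](O)=[CH2:6].O=[CH:8]O>>N[CH:5](O)[CH2:6][C:8](=O)O`. Look at the two molecules. In `N[C:5](O)=[CH2:6]` the carbon C5 carries an amino group and a hydroxyl group and is double-bonded to the methylene carbon C6. In `O=[CH:8]O` the carbon C8 holds H8 beside its carbonyl oxygen and its hydroxyl group.

What does the step do with these atoms? H8 leaves C8 and ends on C5, while C8 attaches itself to C6. C5-C6 drops to a single bond, as you can read in the product `N[CH:5](O)[CH2:6][C:8](=O)O`. How many atoms take part? Count them: C5, C6, C8 and H8. At the saddle point these reacting atoms form a ring of four.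

The saddle point and the minima on both sides were optimised at B3LYP-D3(BJ)/def2-SVP in the gas phase. All other levels are single points on those structures. Before you hear any energy, you need the convention: unless something else is named, an energy here is an electronic energy at B3LYP-D3(BJ)/def2-SVP in the gas phase, and a barrier is counted from the separated molecules.

How high is the climb at the level of the optimisation? The calculation gives a barrier of 40.6 kcal/mol in electronic energy above the separated molecules at B3LYP-D3(BJ)/def2-SVP in the gas phase.

Now keep the functional and the basis set and leave the dispersion correction out. What does the barrier come to then? The calculation gives a barrier of 45.1 kcal/mol in electronic energy above the separated molecules at B3LYP/def2-SVP//B3LYP-D3(BJ)/def2-SVP in the gas phase. Put as a difference, at B3LYP-D3(BJ)/def2-SVP, in electronic energy, the D3(BJ) dispersion term lowers the barrier, counted from the separated molecules, by 4.5 kcal/mol.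

Next you change the functional and the basis set. What does the second functional make of this saddle point? The calculation gives a barrier of 46.8 kcal/mol in electronic energy above the separated molecules at M06-2X/def2-TZVP//B3LYP-D3(BJ)/def2-SVP in the gas phase. Against the starting value, going from B3LYP-D3(BJ)/def2-SVP to M06-2X/def2-TZVP//B3LYP-D3(BJ)/def2-SVP, in electronic energy in the gas phase, raises the barrier, counted from the separated molecules, by 6.2 kcal/mol.

One functional remains, with the same basis set as the one before. Which number does it deliver for the four-membered saddle point? The calculation gives a barrier of 45.1 kcal/mol in electronic energy above the separated molecules at ωB97M-V/def2-TZVP//B3LYP-D3(BJ)/def2-SVP in the gas phase. As for the shift, going from B3LYP-D3(BJ)/def2-SVP to ωB97M-V/def2-TZVP//B3LYP-D3(BJ)/def2-SVP, in electronic energy in the gas phase, raises the barrier, counted from the separated molecules, by 4.5 kcal/mol.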